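Start with what is drawn. In `C[C:5](=O)[OH:8]` the carbon C5 carries a methyl group, a doubly bonded oxygen and the hydroxyl oxygen O8. In `N[CH:3]=O` the carbon C3 carries an amino group, a doubly bonded oxygen and the hydrogen H3. Each reacting carbon therefore has a carbonyl oxygen on it, and each has one group of its own beside that oxygen.

The reaction as drawn is `C[C:5](=O)[OH:8].N[CH:3]=O>>C[C:5](=O)[C:3](N)=O.[OH2:8]`. The main product `C[C:5](=O)[C:3](N)=O` has C5 and C3 joined directly. Each of these carbons keeps its doubly bonded oxygen, the methyl group stays on C5 and the amino group stays on C3. The hydroxyl oxygen O8 leaves with H3 as `O`.

Four bonds are involved. C5-C3 forms and O8-H3 forms. C3-H3 breaks and C5-O8 breaks. These changes touch only four atoms, C5, C3, H3 and O8, and at the transition state the reacting atoms make a ring of four atoms. This is a swap: C3 takes the place of the hydroxyl group on C5, and H3 goes over to that hydroxyl group.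

What should a swap like this cost, and how should it run? The forecaster thought that such a four-center exchange would be poorly suited to a clean push of electron pairs. It reasoned that the hydrogen would have to cross the ring as the carbon-carbon bond formed and the carbon-oxygen bond broke. It expected no ionic relay to help. The forecaster argued that C3 would be a weak nucleophile and that its hydrogen would not be acidic in any useful sense. The forecaster judged that C5 would be only moderately electrophilic. The forecaster thought the costliest feature would be the leaving hydroxyl taking its proton from a carbon in the same motion. All of this should go into the barrier. The forecaster assumed that the bond changes would advance in step because they would all depend on one another in the small ring. That should put the transition state centrally between the two ends of the path. The path should then run directly to the products in a single stage with no hidden intermediate.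

Now to the calculation, in which energies are given in electronic energy at B3LYP-D3(BJ)/def2-SVP in the gas phase, unless something else is named, and a barrier is counted from the complex of the two partners. For reading how far each bond has moved, by bond order is meant the Wiberg bond order in the IAO basis.

The four bonds of the ring are the things to watch from here on. Take a structure on the climb: at 24% of the stretch of the path in which the bonds change the electronic energy at B3LYP-D3(BJ)/def2-SVP in the gas phase is 51.6 kcal/mol above the complex of the two partners, with C5-C3 at 2.30 Å (bond order 0.05), O8-H3 at 1.62 Å (0.06), C3-H3 at 1.08 Å (0.78), C5-O8 at 1.58 Å (0.81).

Next comes the top of the climb, and the question of where it lies. The transition state comes at 47% of the stretch of the path in which the bonds change. On position, the blind forecast that the transition state would be central holds: judged by how far the bond changes have come, the transition state is central.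

How high is that top? The climb to it comes out as a 79.9 kcal/mol barrier in electronic energy above the complex of the two partners at B3LYP-D3(BJ)/def2-SVP in the gas phase. Beside it stands an 81.5 kcal/mol barrier in electronic energy above the complex of the two partners at ωB97M-V/def2-TZVP//B3LYP-D3(BJ)/def2-SVP in the gas phase. The blind forecast of 60.0 kcal/mol for the barrier in electronic energy above the complex of the two partners at B3LYP-D3(BJ)/def2-SVP in the gas phase was 19.9 kcal/mol too low.

Which bonds keep pace with which? Take the two bonds that break, C3-H3 and C5-O8. C3-H3 is half changed at 44% of the stretch of the path in which the bonds change, and C5-O8 is half changed at 44% of that stretch. Along the path C3-H3 and C5-O8 change together. Across all four bonds, the blind forecast that the two bonds would change together along the path is left without a verdict here. The forecast that the path would run in one stage holds: the path has a single stage.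

Now go over the top and look at the same four bonds again: at 51% of the stretch of the path in which the bonds change the electronic energy at B3LYP-D3(BJ)/def2-SVP in the gas phase is 77.7 kcal/mol above the complex of the two partners, with C5-C3 at 2.11 Å (bond order 0.38), O8-H3 at 1.08 Å (0.57), C3-H3 at 1.59 Å (0.20), C5-O8 at 1.76 Å (0.45). At 51% of that stretch the path is not yet at its end: the energy there lies 65.2 kcal/mol above the minimum at the product end of the path. The calculation gives a reaction energy of 12.5 kcal/mol in electronic energy between the minima at the two ends of the path at B3LYP-D3(BJ)/def2-SVP in the gas phase.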